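The 4-bromophenyl member: `Brc1ccc([S@:8]([S:7][CH3:4])=[O:9])cc1>>[CH2:4]=[S:7].Brc1ccc([S:8][OH:9])cc1`. The trifluoromethyl member: `FC(F)(F)[S@:8]([S:7][CH3:4])=[O:9]>>[CH2:4]=[S:7].FC(F)(F)[S:8][OH:9]`. Taken from left to right as drawn, each of the two reactions is a syn elimination of a thiosulfinate over five centres, giving a thiocarbonyl compound and a sulfenic acid.

Same in both: the left-hand side is one thiosulfinate, with a methyl group on S7 (C4 is its carbon, H4 one of its hydrogens), S7 bonded to S8, and O9 on S8. The right-hand side is two molecules in each case: the thiocarbonyl compound, with C4 double-bonded to S7, identical for both members, and a sulfenic acid, with S8 bonded to O9 and the former H4 on O9. New on the right: the H4-O9 bond. Gone on the right: H4-C4 and S7-S8. C4-S7 rises to a double bond. The link between S8 and O9 is drawn double on the left-hand side and single on the right-hand side. The one change of group is on S8: the 4-bromophenyl member has a 4-bromophenyl ring there, joined through the ring carbon opposite the bromine, and the trifluoromethyl member has a trifluoromethyl group, joined through its carbon. On both sides the group is bonded directly to S8, an atom whose bonds change: in the thiosulfinate on the left, in the sulfenic acid on the right.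

The four numbers rest on the structures optimised at B3LYP-D3(BJ)/def2-SVP; only the level changes; the reaction energies stay electronic and in the gas phase; one definition serves both members: right-hand side less left-hand side, taken between the separate, relaxed molecules of the two sides; two reaction energies within 1.0 kcal/mol of each other are too close to call; otherwise the more negative one is named as the lower. For the reaction energy at B3LYP/def2-SVP the calculation returns 13.8 kcal/mol for the 4-bromophenyl member and 11.1 kcal/mol for the trifluoromethyl member; the trifluoromethyl member's reaction energy is the lower of the two, by 2.7 kcal/mol. Taken at B3LYP-D3(BJ)/def2-SVP, the reaction energy is 20.7 kcal/mol in the 4-bromophenyl member's case and 16.6 kcal/mol in the trifluoromethyl member's; the trifluoromethyl member's reaction energy is the lower of the two, by 4.1 kcal/mol. Run the trifluoromethyl member's reaction forwards and the 4-bromophenyl member's backwards, on paper: the energy of that exchange is the trifluoromethyl member's reaction energy less the 4-bromophenyl member's. From B3LYP/def2-SVP to B3LYP-D3(BJ)/def2-SVP, +6.9 kcal/mol is the shift of the 4-bromophenyl member's reaction energy and +5.5 kcal/mol that of the trifluoromethyl member's; the difference was -2.7 kcal/mol and becomes -4.1 kcal/mol: a change of 1.4 kcal/mol. For 82 counted pairs from 64 reactions of the class, signs aside, the median is 7.0 kcal/mol for a reaction energy's shift and 0.5 kcal/mol for a difference's change, and 1.0 kcal/mol bounds the change in eight pairs out of ten; a lower member can be named at B3LYP/def2-SVP in 66 pairs: at B3LYP-D3(BJ)/def2-SVP the same member is lower in 62, the other in none, and the call is too close in 4; this pair is one of the pairs counted for the class. Given a further pair from this class, no correction is applied: the difference at B3LYP/def2-SVP is taken over at B3LYP-D3(BJ)/def2-SVP, and eight times out of ten that misses by 1.0 kcal/mol or less; of the 66 ranked pairs the ranking survives in 62; one reaction energy alone shifts by 7.0 kcal/mol in the median, at least double the 0.5 kcal/mol of a difference; agreement between the two settings is counted; the accuracy of either level is a separate matter. This pair's own difference changes by 1.4 kcal/mol between the two settings, outside the rule's 1.0 kcal/mol; at B3LYP/def2-SVP as at B3LYP-D3(BJ)/def2-SVP, the lower reaction energy belongs to the trifluoromethyl member.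

How often such an estimate holds was counted on some computed cases of the class; for further cases it may hold less often.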